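What can be read off the drawing before any number is trusted? The reactant `C1N[C@H]1[C:4](=[O:9])[C:3]#[CH:6]` carries a ketone carbon, C4, between two groups. On one side stands a three-membered ring of two carbons and a nitrogen, joined to C4 through its stereocentre. On the other side stands an ethynyl group, C3 and C6, whose end carbon C6 bears the hydrogen H6. The oxygen O9 is drawn with a double bond to C4. In the product `C1N[C@H]1[C+:4]([OH:9])[C:3]#[C-:6]` the hydrogen stands on the oxygen, C4 is drawn with a positive charge and C6 with a negative one. So C6-H6 breaks and O9-H6 forms. The atoms H6, C6, C3, C4 and O9 make up a ring of five atoms at the transition state. The small nitrogen ring is drawn the same on both sides.

What would one expect from this alone? The forecaster reasoned that a hydrogen shift through so small a ring should cost a great deal. It reasoned that the alkyne unit would have to leave its straight line and that the hydrogen would pass over at a sharp angle. The forecaster judged the product to be the poorer tautomer, so the saddle point should lie toward the product side. On the sequence, the forecaster argued that the hydrogen would have to swing off the alkyne axis, so the old bond should stretch while the new one would become a real bond only near the end. The forecaster pictured a single saddle point with no intermediate, so the path should run without a pause.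

What has to be fixed before a number means anything? For the conventions, energies are given in electronic energy at B3LYP-D3(BJ)/def2-SVP in the gas phase, unless something else is named, and a barrier is counted from the minimum at the reactant end of the path. For the bonding measures, charges are IAO charges and bond orders are Wiberg bond orders in the IAO basis.

Where do H6 and its two partners stand on the way up? The calculation gives a point to look at: 23% into the stretch of the path in which the bonds change, the electronic energy at B3LYP-D3(BJ)/def2-SVP in the gas phase stands at 52.6 kcal/mol above the minimum at the reactant end of the path; O9-H6 is 2.31 Å long (bond order 0.01), C6-H6 is 1.18 Å long (0.64). The next thing to watch is the distance from H6 to the oxygen, and what remains of its tie to carbon at the top of the path. There, 73% into that stretch the energy stands at 78.9 kcal/mol; O9-H6 is 1.38 Å long (bond order 0.35), C6-H6 is 1.80 Å long (0.15).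

How high is the top, then? The calculation gives a barrier of 78.9 kcal/mol in electronic energy above the minimum at the reactant end of the path at B3LYP-D3(BJ)/def2-SVP in the gas phase. Does a second functional with another basis shift it? On the same geometries it gives a barrier of 78.8 kcal/mol in electronic energy above the minimum at the reactant end of the path at ωB97M-V/def2-TZVP//B3LYP-D3(BJ)/def2-SVP in the gas phase. On the height, the blind forecast of 50.0 kcal/mol for the barrier in electronic energy above the minimum at the reactant end of the path at B3LYP-D3(BJ)/def2-SVP in the gas phase came out 28.9 kcal/mol too low.

Which of the two bonds to H6 moves when? On the sequence, the blind forecast that C6-H6 would change before O9-H6 along the path holds: along the path O9-H6 lags behind C6-H6.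

Where on the path does the saddle point lie? On its position, the forecast that the transition state would be late holds: judged by how far the bond changes have come, the transition state is late.

Is there any halt between the two ends? On the shape of the path, the forecast that the path would run in one stage holds: the path runs in one stage.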